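`C[C:7](C)=[N+:4](C1CC1)[BH3-:6]>>C[CH:7](C)[N:4](C1CC1)[BH2:6]`

`C[C:7](C)=[N+:4](c1ccco1)[BH3-:6]>>C[CH:7](C)[N:4](c1ccco1)[BH2:6]`

Read from left to right, both reactions drawn here are of one class: each is a hydride shift from boron to carbon in the Lewis adduct of a borane and an imine.

Both reactants share one core, in which the boron atom B6 carries three hydrogens and a formal negative charge. B6 is bonded to N4, a nitrogen with a formal positive charge, and N4 is double-bonded to C7, a carbon bearing two methyl groups. In the cyclopropyl member and the 2-furyl member alike, H6 is one of the hydrogens on B6, and it passes within the one molecule. The H6-C7 bond forms, the B6-H6 bond breaks, and C7-N4 drops to a single bond. The one group that differs is the third substituent on N4. It stands on neither B6 nor C7, the atoms that lose and gain the bond to H6, but on the nitrogen next to both. In the cyclopropyl member this group is a saturated ring of three carbon atoms. In the 2-furyl member it is a five-membered ring of four carbons and one oxygen, joined through a carbon adjacent to the oxygen. Each product is neutral: N4 bears an isopropyl group, built from C7, its two methyl groups and H6, along with B6, which keeps two hydrogens, and the group that distinguishes the member.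

A barrier means, for both members, the height above the reactant at its lowest located minimum; no lower barrier is named where the two lie within 1.0 kcal/mol; no structure is optimised anew for the other kind of energy: geometries and harmonic frequencies are those of B3LYP-D3(BJ)/def2-SVP; the level and the medium stay the same throughout: B3LYP-D3(BJ)/def2-SVP, in the gas phase; for the free energies every molecule counts as an ideal gas at 1 atm and 298.15 K.

The cyclopropyl member comes to a barrier of 25.4 kcal/mol in electronic energy, the 2-furyl member to one of 23.2 kcal/mol; between the two lies a gap of 2.2 kcal/mol, the 2-furyl member being the lower.

In free energy, the cyclopropyl member has a barrier of 24.9 kcal/mol and the 2-furyl member one of 22.7 kcal/mol, a gap of 2.2 kcal/mol with the 2-furyl member as the lower.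

Going from electronic energy to free energy, the barrier of the cyclopropyl member moves by -0.5 kcal/mol, that of the 2-furyl member by -0.5 kcal/mol: taken as the 2-furyl member's barrier less the cyclopropyl member's, the gap is -2.2 kcal/mol before the change and after, no move to the tenth.

Among 115 counted pairs that 80 reactions of the class form, 0.7 kcal/mol is the median size of a barrier's move and 0.6 kcal/mol that of a gap's; eight of ten gaps move by 1.3 kcal/mol or less; among the 75 pairs with a called gap in electronic energy the order is the same in free energy for 66, the other way round for none and too close to call for 9; this pair is among those counted.

As for a further pair of this class, the gap in electronic energy carries over to free energy as it is, within 1.3 kcal/mol in eight cases of ten; a barrier by itself moves by 0.7 kcal/mol in the median, more than a gap (0.6 kcal/mol) but less than twice as far; none of these numbers says how accurate the harmonic treatment is.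

Worked on this pair: a move of 0.0 kcal/mol, within the 1.3 kcal/mol that eight of ten keep; the 2-furyl member has the lower barrier in electronic energy and in free energy alike: the order holds.

How often such an estimate holds was counted on some computed cases of the class; for further cases it may hold less often.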